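What can be read off the drawings? Both reactants, `C[Si](C)(C)[C:5]1=[CH:8][C:7](=O)[C@@H:9]1F` and `O=[C:7]1[CH:8]=[C:5](c2ccncc2)[C@@H:9]1F`, are four-membered rings with the same set of ring atoms: a carbonyl carbon C7, a C8 bearing hydrogen, a C5 bearing the varied group and a C9 bearing fluorine. For the trimethylsilyl member the step runs `C[Si](C)(C)[C:5]1=[CH:8][C:7](=O)[C@@H:9]1F>>C[Si](C)(C)/[C:5]([CH:8]=[C:7]=O)=[CH:9]/F`. C7-C9 breaks, C7-C8 rises to a double bond, C5-C9 rises to a double bond and C8-C5 drops to a single bond. One group differs, trimethylsilyl in the first member and 4-pyridyl in the second. It sits on C5, and C5 is bonded to C9, one end of the breaking bond.

What should such a group do to the barrier? The forecaster reasoned that the flat 4-pyridyl ring would conjugate with the double bond and carbonyl group of the reactant and hold that reactant down. It reasoned that the ring would bring no larger benefit at the transition state. The forecaster thought that the trimethylsilyl group would give the reactant no special stabilisation. It argued that the carbon-silicon bonds should donate into the π bond forming between C5 and C9. The forecaster concluded that the trimethylsilyl member would have the lower barrier, and it guessed how wide the gap would be.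

Unless something else is named, an energy here is an electronic energy at ωB97M-V/def2-TZVP on geometries from B3LYP-D3(BJ)/def2-SVP in the gas phase, and a barrier is counted from the reactant at its lowest located minimum. The blind forecast that the trimethylsilyl member would have the lower barrier does not hold: the barrier in electronic energy above the reactant at its lowest located minimum at ωB97M-V/def2-TZVP//B3LYP-D3(BJ)/def2-SVP in the gas phase for the 4-pyridyl member, 36.9 kcal/mol, is lower than that for the trimethylsilyl member, 38.9 kcal/mol. On the width of the gap, the blind forecast of 2.0 kcal/mol for the gap by which the trimethylsilyl member would lie below the other, both barriers taken in electronic energy above the reactant at its lowest located minimum at ωB97M-V/def2-TZVP//B3LYP-D3(BJ)/def2-SVP in the gas phase, came out 4.0 kcal/mol too large. Where does that leave the pair? In the calculation, the barrier in electronic energy above the reactant at its lowest located minimum at ωB97M-V/def2-TZVP//B3LYP-D3(BJ)/def2-SVP in the gas phase of the trimethylsilyl member lies 2.0 kcal/mol above that of the 4-pyridyl member.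

A careful reader now wants to see the transition states, and the terms have to be fixed before any bond is judged. Bond orders are Wiberg bond orders in the IAO basis and charges are IAO charges, at B3LYP-D3(BJ)/def2-SVP. How far has each member come at its transition state? The transition state is central in both members. What sits on the two ends of the breaking bond? At C7 and C9, the two members are about the same in the charge on C7 and the charge on C9, all at the transition state.

Where does each step end? For the whole step, the reaction energy in electronic energy between the separate, relaxed molecules of the two sides at ωB97M-V/def2-TZVP//B3LYP-D3(BJ)/def2-SVP in the gas phase for the trimethylsilyl member, -4.3 kcal/mol, is lower than that for the 4-pyridyl member, -1.3 kcal/mol.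

Does the difference in barrier rest on the choice of method? The geometries' own method supplies a second comparison: the barrier in electronic energy above the reactant at its lowest located minimum at B3LYP-D3(BJ)/def2-SVP in the gas phase for the trimethylsilyl member, 35.8 kcal/mol, is higher than that for the 4-pyridyl member, 33.8 kcal/mol.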